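`C[C@H]1[C@H](C=O)[C@:4]2(C)[N:9]=[N:6][C@H:3]1[N:2]=[N:7]2>>C[C@H]1[C@H](C=O)[C:4](C)=[N:9][N:6]=[CH:3]1.[N:2]#[N:7]`

`C[C@@H]1[C@@H](S(C)(=O)=O)[C@@:4]2(C)[N:9]=[N:6][C@@H:3]1[N:2]=[N:7]2>>C[C@@H]1[C@@H](S(C)(=O)=O)[C:4](C)=[N:9][N:6]=[CH:3]1.[N:2]#[N:7]`

As drawn, from left to right, either reaction is a retro-Diels-Alder loss of dinitrogen from the bridged adduct of an azine and an alkene or allene.

One group separates the two structures: the formyl member carries a formyl group at the position where the methylsulfonyl member carries a methylsulfonyl group, attached there through sulfur. Each reactant is a bridged ring system whose bridgeheads are C3, which bears a hydrogen, and C4, which bears a methyl group. Three bridges join them. One consists of N2 and N7, doubly bonded to each other, with N2 on C3 and N7 on C4. A second consists of N6 and N9, also doubly bonded, with N6 on C3 and N9 on C4. The third consists of two unlabelled ring carbons: the one bonded to C3 carries a methyl group, and the one bonded to C4 carries the varied group. That group stands next to C4, an atom that loses a bond. In both reactions C4-N7 and N2-C3 break, and no bond forms between atoms that were apart. N7-N2 becomes a triple bond, and this pair departs as dinitrogen. C4-N9 and C3-N6 each rise to a double bond, while N6-N9 drops to a single bond. The other product is a six-membered ring of C3, N6, N9, C4 and the two unlabelled carbons, with the varied group still beside C4.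

Every barrier below is computed at B3LYP-D3(BJ)/def2-SVP in the gas phase; a gap is called only where it is larger than 1.0 kcal/mol; each structure is optimised at B3LYP-D3(BJ)/def2-SVP, and the harmonic frequencies are computed on it at the same level; for either member a barrier is the height above the reactant at its lowest located minimum; for the free energies every molecule counts as an ideal gas at 1 atm and 298.15 K.

In electronic energy the calculation gives 9.5 kcal/mol for the formyl member and 8.2 kcal/mol for the methylsulfonyl member; the methylsulfonyl member's is the lower by 1.3 kcal/mol.

The barriers in free energy are 7.3 kcal/mol for the formyl member and 6.0 kcal/mol for the methylsulfonyl member, a gap of 1.3 kcal/mol with the methylsulfonyl member as the lower.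

Going from electronic energy to free energy, the barrier of the formyl member moves by -2.2 kcal/mol, that of the methylsulfonyl member by -2.2 kcal/mol; the gap, the methylsulfonyl member's barrier less the formyl member's, stays at -1.3 kcal/mol: unchanged to the tenth.

Among 416 counted pairs that 385 reactions of the class form, a single barrier moves by a median of 2.2 kcal/mol, the gap of a pair by a median of 0.1 kcal/mol, signs left aside; eight of ten gaps stay within 0.3 kcal/mol; 71 of the pairs have a gap that is called in electronic energy: in free energy the order is kept in 44 of these, turned round in none and too close to call in 27; this pair is among those counted.

For a further pair of this class, the estimate of the gap in free energy is the gap in electronic energy, to within 0.3 kcal/mol in eight cases of ten; a single barrier is another matter: its median move, 2.2 kcal/mol, is at least twice the gap's, 0.1 kcal/mol; these numbers are on the change of the kind of energy alone, not on how true the harmonic treatment is.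

This pair's gap moves by 0.0 kcal/mol, within the allowance of 0.3 kcal/mol; the pair's order holds: the methylsulfonyl member has the lower barrier in electronic energy and in free energy.

How often such an estimate holds was counted on some computed cases of the class; for further cases it may hold less often.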